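`c1ccc([C:1]#[N+:3][CH2-:6])cc1.FC(F)(F)C[C:2]#[CH:9]>>FC(F)(F)C[C:2]1=[CH:9][CH2:6][N:3]=[C:1]1c1ccccc1`

`[CH:1]#[N+:3][CH2-:6].FC(F)(F)C[C:2]#[CH:9]>>FC(F)(F)C[C:2]1=[CH:9][CH2:6][N:3]=[CH:1]1`

Read from left to right, both reactions drawn here are of one class: each is a 1,3-dipolar cycloaddition of a nitrile ylide to an alkyne.

Same in both: the alkyne partner and the three-atom chain of the ylide. The alkyne is a terminal one. C2-C9 is its triple bond, with a hydrogen on C9 and a trifluoroethyl group on C2. In the ylide, C1 is the nitrile carbon, N3 the nitrogen with the formal positive charge, and C6 a methylene end with the formal negative charge.

Two bonds form, the same two in both members: C1-C2 and C6-C9. Each end of the ylide chain joins one alkyne carbon: C1 bonds to the carbon with the trifluoroethyl group, C6 to the terminal carbon. No bond breaks. C2-C9 is drawn triple in the alkyne and double in the product; C1-N3 is drawn triple in the ylide and double in the product.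

The one change sits on C1. In the phenyl member C1 carries a phenyl ring; in the hydrogen member it carries a hydrogen. C1 is one of the atoms that gains a new bond, so the varied group stands directly on a reacting atom.

Each product is a five-membered ring of four carbons and one nitrogen. Going round it, the atoms run N3, C1, C2, C9, C6, and C6 is now a ring methylene joined to N3. The phenyl member's product has the phenyl ring on C1, beside the ring nitrogen; the hydrogen member's has a hydrogen there.

Either member's barrier starts from the separated molecules; each structure is the one optimised in the gas phase, with the solvent model added by a single-point calculation; which barrier is the lower is said only for gaps over 1.0 kcal/mol; electronic energy and the level B3LYP-D3(BJ)/def2-SVP apply to every barrier here. For the phenyl member the barrier in the gas phase is 4.2 kcal/mol, for the hydrogen member it is 5.5 kcal/mol; the phenyl member's is the lower by 1.3 kcal/mol. In a conductor-like polarizable continuum model of toluene one finds a barrier of 5.0 kcal/mol for the phenyl member and of 6.6 kcal/mol for the hydrogen member; the gap is 1.6 kcal/mol, and the lower barrier is the phenyl member's. Set against the gas phase, the conductor-like model of toluene moves the phenyl member's barrier by +0.8 kcal/mol and the hydrogen member's by +1.1 kcal/mol; with its sign, as the hydrogen member's barrier less the phenyl member's, the gap reads +1.3 kcal/mol and then +1.6 kcal/mol: a move of 0.3 kcal/mol. With 136 pairs of 153 reactions of this class counted, a single barrier moves by a median of 1.0 kcal/mol, the gap of a pair by a median of 0.3 kcal/mol, signs left aside; eight of ten gaps stay within 0.5 kcal/mol; where the gap is called in the gas phase, in 99 pairs, the order holds in the conductor-like model of toluene in 94, turns in none and is too close to call in 5; the count takes in this pair too. If a further pair of this class is in question, take the gap in the gas phase as the estimate of the gap in the conductor-like model of toluene, usually to within 0.5 kcal/mol; a barrier by itself moves by 1.0 kcal/mol in the median, at least twice as far as a gap (0.3 kcal/mol); these numbers leave aside how near the continuum model comes to the truth. With 0.3 kcal/mol, the move of this pair's gap lies within the allowance of 0.5 kcal/mol; the pair's order holds: the phenyl member has the lower barrier in the gas phase and in the conductor-like model of toluene.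

How often such an estimate holds was counted on some computed cases of the class; for further cases it may hold less often.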